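Student: How high is the barrier when this open chain closes to a ring, and what does the top of the climb look like?

Tutor: Let us begin with what a forecaster could see before any calculation. It had the two structures, the list of bonds that change, the level of theory and the medium. It had no energy, no distance and no bond order from the calculation. Everything it said came from the drawings. Here is the reaction as drawn: `C/[C:4]([N:2]=[N+:3]=[N-:9])=[N:1]\c1ccc(-c2ccco2)cc1>>C[c:4]1[n:2][n:3][n:9][n:1]1-c1ccc(-c2ccco2)cc1`.

The step drawn here, read from left to right, is an azide-tetrazole ring closure.

Read the left side first. C4 carries a methyl group, is bonded to N2 of the azide chain N2, N3, N9, and has a double bond to N1. N1 carries a benzene ring, and that ring has a furyl group at the para position. On the right, C4, N2, N3, N9 and N1 make up a five-membered ring, with the methyl group still on C4 and the aryl group still on N1. The one bond that forms is N1-N9, and it closes the ring. Nothing breaks.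

The forecaster reasoned that the step should release much energy because the product would be an aromatic ring. It reasoned that the transition state should then lie early, with N1-N9 still long. The forecaster judged that the effects of the aryl group on N1, the furyl group and the methyl group on C4 would roughly cancel. The forecaster guessed a figure for the barrier from that balance. It inferred a distance for N1-N9 at the transition state from the length of the bond in the finished ring, and it expected that distance to stay beyond the finished bond but within bonding range.

Now for what the calculation gives. What follows is electronic energy with zero-point energy at ωB97M-V/def2-TZVP on geometries from B3LYP-D3(BJ)/def2-SVP in the gas phase wherever nothing else is named, with each barrier counted from the minimum at the reactant end of the path. The ring closure costs a barrier of 14.3 kcal/mol in electronic energy with zero-point energy above the minimum at the reactant end of the path at ωB97M-V/def2-TZVP//B3LYP-D3(BJ)/def2-SVP in the gas phase. The blind forecast of 20.0 kcal/mol for the barrier in electronic energy with zero-point energy above the minimum at the reactant end of the path at ωB97M-V/def2-TZVP//B3LYP-D3(BJ)/def2-SVP in the gas phase was 5.7 kcal/mol too high. The step as a whole comes with a -16.7 kcal/mol reaction energy in electronic energy with zero-point energy between the minima at the two ends of the path at ωB97M-V/def2-TZVP//B3LYP-D3(BJ)/def2-SVP in the gas phase.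

Next, the geometry at the top of the climb. The optimised structure there has an N1-N9 distance of 2.17 Å at the transition state. The forecast of 2.00 Å for N1-N9 was 0.17 Å too short. The path then runs on to an N1-N9 distance of 1.36 Å at the product end of the path.

What about the bonds that change their order? Bond orders are Wiberg bond orders in the IAO basis and charges are IAO charges, at B3LYP-D3(BJ)/def2-SVP. The new bond shows a bond order of 0.32 for N1-N9 at the transition state, and N1-N9 has made 24% of its change in bond order. The three other bonds that change carry a bond order of 1.15 for C4-N2, a bond order of 1.67 for N1-C4 and a bond order of 2.21 for N3-N9.

Then the two atoms that meet. N1 starts with a charge of -0.32 e on N1 at the reactant end of the path and arrives at a charge of -0.24 e on N1 at the transition state. N9 goes from a charge of -0.12 e on N9 at the reactant end of the path to a charge of -0.07 e on N9 at the transition state.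

Along the path the bonds change in one stage. On the position of the saddle point, the blind forecast that the transition state would be early holds: the transition state is early.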